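Question: for the ring-forming addition of `N#C[C:8]#[N+:6][O-:3]` to `C[C:1](C)=[CH:4]C#N`, how high is the barrier at each of the levels applied to the same set of optimised structures?

Two bonds have to be made, and none is broken outright. C8-C1 forms between the carbon of the carbon-nitrogen-oxygen unit and the alkene carbon that bears the two methyl groups. O3-C4 forms between the terminal oxygen and the alkene carbon that bears the cyano group. Inside the partners, the triple bond C8-N6 drops to a double bond, and the double bond C1-C4 drops to a single bond. With labels the whole step is `N#C[C:8]#[N+:6][O-:3].C[C:1](C)=[CH:4]C#N>>C[C:1]1(C)[C:8](C#N)=[N:6][O:3][C@H:4]1C#N`. At the saddle point the reacting atoms C1, C8, N6, O3 and C4 form a ring of five atoms. The product `C[C:1]1(C)[C:8](C#N)=[N:6][O:3][C@H:4]1C#N` keeps a cyano group on C8 and another on C4.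

The saddle point and the minima on both sides were optimised at B3LYP-D3(BJ)/def2-SVP in the gas phase; every other level is a single point on those structures. What is open is this: how high is the climb from the two free molecules to the saddle point at the level of the geometries, what do the three other levels give for it, and which way and by how much does each of them shift it?

A convention comes before any energy: what follows is electronic energy at B3LYP-D3(BJ)/def2-SVP in the gas phase wherever nothing else is named, with each barrier counted from the separated molecules.

As for the barriers, with the saddle point and the minima on both sides kept as optimised at B3LYP-D3(BJ)/def2-SVP, the barrier in electronic energy above the separated molecules in the gas phase comes to 13.5 kcal/mol at B3LYP-D3(BJ)/def2-SVP, 11.4 kcal/mol at B3LYP-D3(BJ)/6-31G(d), 18.3 kcal/mol at M06-2X/6-311+G(d,p) and 16.7 kcal/mol at M06-2X/6-31G(d).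

The reaction energies are taken in the same order of levels. For the geometries' own level the calculation finds a reaction energy in electronic energy between the separate, relaxed molecules of the two sides at B3LYP-D3(BJ)/def2-SVP in the gas phase that comes to -30.3 kcal/mol. Next comes a reaction energy in electronic energy between the separate, relaxed molecules of the two sides at B3LYP-D3(BJ)/6-31G(d)//B3LYP-D3(BJ)/def2-SVP in the gas phase that comes to -34.4 kcal/mol. The third value is a reaction energy in electronic energy between the separate, relaxed molecules of the two sides at M06-2X/6-311+G(d,p)//B3LYP-D3(BJ)/def2-SVP in the gas phase that comes to -40.5 kcal/mol. The fourth is a reaction energy in electronic energy between the separate, relaxed molecules of the two sides at M06-2X/6-31G(d)//B3LYP-D3(BJ)/def2-SVP in the gas phase that comes to -43.5 kcal/mol.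

Now the shifts of the barrier against the geometries' own level. In electronic energy in the gas phase, the change from B3LYP-D3(BJ)/def2-SVP to B3LYP-D3(BJ)/6-31G(d)//B3LYP-D3(BJ)/def2-SVP lowers the barrier, counted from the separated molecules, by 2.2 kcal/mol. In electronic energy in the gas phase, the change from B3LYP-D3(BJ)/def2-SVP to M06-2X/6-311+G(d,p)//B3LYP-D3(BJ)/def2-SVP raises the barrier, counted from the separated molecules, by 4.7 kcal/mol. In electronic energy in the gas phase, the change from B3LYP-D3(BJ)/def2-SVP to M06-2X/6-31G(d)//B3LYP-D3(BJ)/def2-SVP raises the barrier, counted from the separated molecules, by 3.2 kcal/mol.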